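The forecaster thought first of charge on seeing the structures. The reaction as drawn is `COc1cc([S@@+](C)[O-])ccc1-c1nc2c(OC)c[n:7]cc2[nH]1.c1cc([CH2:2][Br:3])ccc1F>>COc1cc([S@@+](C)[O-])ccc1-c1nc2c(OC)c[n+:7]([CH2:2]c3ccc(F)cc3)cc2[nH]1.[Br-:3]`. As drawn, the step is a displacement of halide from an alkyl halide by the ring nitrogen of a pyridine-type ring. In the substrate, N7 is a ring nitrogen that carries neither hydrogen nor substituent, and its ring also bears a methoxy group and is fused to an imidazole ring. The imidazole carbon between the two nitrogens of that ring carries a benzene ring with a methoxy group and a methyl sulfoxide group. In the fluorobenzyl bromide, C2 is the methylene carbon between the fluorinated benzene ring and Br3. N7-C2 forms and C2-Br3 breaks. On the product side, N7 bears a formal positive charge and Br3 is a bromide anion.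

The forecaster reasoned that two neutral partners would become a cation and an anion. It argued that separated ions would lie far uphill, so that the transition state should carry clear charge separation. It expected the carbon-bromine bond to be stretched well beyond its normal length at the saddle point. It reasoned that the benzene ring at C2 should stabilise the transition state. The forecaster thought the fused imidazole ring and the methoxy group would make N7 a better donor than the nitrogen of plain pyridine. It argued that the large substrate could spread the positive charge and that the sulfoxide group could add long-range electrostatic help. The forecaster assumed that attraction between the partners would offset part of a barrier counted from separated molecules. It expected the forming bond to be clearly longer at the saddle point than in the product, since the benzylic centre should permit a somewhat loose geometry. The forecaster concluded with one figure for the barrier and one for each changing bond.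

Behind the energies and coordinates stands the neural network potential OrbMol v2. Counting starts at the separate molecules, with gas-phase electronic energy, where nothing else is named.

How high is the step? The climb comes out as a 20.3 kcal/mol barrier. The blind guess of 16.0 kcal/mol for the barrier ended up 4.3 kcal/mol too low. One starting conformer stands behind the barrier.

What does the saddle point look like? The computed geometry has an angle N7-C2-Br3 of 164° at the transition state. Wiberg bond orders and charges stem from GFN2-xTB. The bonds that change carry a bond order of 0.36 for N7-C2 at the transition state and a bond order of 0.45 for C2-Br3.

Now the bond that breaks. The calculation returns C2-Br3 at 1.96 Å at the start of the path and C2-Br3 at 2.56 Å in the transition structure. The guess of 2.50 Å for C2-Br3 came out 0.06 Å too short.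

The other bond is the new one to the ring nitrogen. The optimised structures have N7-C2 of length 1.50 Å at the product end of the path and N7-C2 at 1.95 Å at the transition state. The forecast of 2.00 Å for N7-C2 proved 0.05 Å too long. The potential imitates ωB97M-V in def2-TZVPD.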